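Start from what is drawn, `CC(=O)/[CH:1]=[N+:5](/C)[O-:6]` and `C[C:3]#[C:9]c1ccco1`, and ask what the two structures alone can tell. In the nitrone, C1 carries a hydrogen and an acetyl group and stands double-bonded to N5. N5 bears a methyl group and a positive formal charge, and O6 on N5 bears the negative one. In the alkyne, C3 and C9 are joined by the triple bond, with a methyl group on C3 and a furan ring on C9.

The drawing leaves one thing open: which end of the alkyne goes where. C1 and O6 must each find a partner among C3 and C9, and there are two ways to pair them. Path 2 is `CC(=O)/[CH:1]=[N+:5](/C)[O-:6].C[C:3]#[C:9]c1ccco1>>CC(=O)[C@@H:1]1[N:5](C)[O:6][C:3](C)=[C:9]1c1ccco1`: C1-C9 forms and O6-C3 forms, and the furan ring ends up on the carbon bonded to C1. Path 1 is `CC(=O)/[CH:1]=[N+:5](/C)[O-:6].C[C:3]#[C:9]c1ccco1>>CC(=O)[C@@H:1]1[N:5](C)[O:6][C:9](c2ccco2)=[C:3]1C`: C1-C3 forms and O6-C9 forms, and the furan ring ends up on the carbon bonded to O6. On both paths a ring of five atoms closes, made of C1, N5, O6, C3 and C9. C1-N5 drops to a single bond, and the triple bond C3-C9 ends as a double bond.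

The same atoms, the same kinds of bond: what could tell the two paths apart? The forecaster reasoned that the acetyl group would leave C1 as the end ready to accept electron density, with O6 as the electron-rich end. It reasoned that the furan ring would push electron density onto the far alkyne carbon, C3. The forecaster judged that C9 would best carry a partial positive charge beside the furan ring. The forecaster expected that C3 would pair with C1 and that O6 would pair with C9. It thought that the furyl group would sit best on the carbon bonding to the small oxygen and would meet trouble beside the acetyl group on C1. The forecaster expected that path 1 would have the lower barrier and that the gap between the two paths would be a definite one.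

Unless the sentence names something else, read every energy as electronic energy at ωB97M-V/def2-TZVP on geometries from B3LYP-D3(BJ)/def2-SVP in the gas phase and every barrier as measured from the separated molecules. The blind forecast that path 1 would have the lower barrier does not hold: the barrier in electronic energy above the separated molecules at ωB97M-V/def2-TZVP//B3LYP-D3(BJ)/def2-SVP in the gas phase on path 1, 12.8 kcal/mol, is higher than that on path 2, 10.9 kcal/mol. On the size of the gap, the blind forecast of 2.5 kcal/mol for the gap by which path 1 would lie below the other, both barriers taken in electronic energy above the separated molecules at ωB97M-V/def2-TZVP//B3LYP-D3(BJ)/def2-SVP in the gas phase, came out 4.4 kcal/mol too large.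

Those barriers say nothing yet about what the saddle points look like. What has to be known here is how much of each new bond exists at the top of each path. Bond orders are Wiberg bond orders in the IAO basis and charges are IAO charges, at B3LYP-D3(BJ)/def2-SVP. The reacting atoms form a ring of five atoms at both transition states, and both are s-trans at the acetyl group. Path 2 reaches its transition state with lengths of 2.23 Å for C1-C9 and 2.05 Å for O6-C3 at the transition state of path 2. For path 1 the optimised structure has lengths of 2.15 Å for C1-C3 and 2.14 Å for O6-C9 at the transition state of path 1. As for the position along each path, the transition state is early in both paths.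

How far apart do the two paths stand in the end? The barrier in electronic energy above the separated molecules at ωB97M-V/def2-TZVP//B3LYP-D3(BJ)/def2-SVP in the gas phase of path 1 lies 1.9 kcal/mol above that of path 2. On these figures, path 2 is favoured over path 1, of the paths computed.

What differs at the two saddle points? Start with the ends of the nitrone: the two paths are about the same in the charge on C1 and the charge on O6, all at the transition state. The alkyne carbons are the other place to look. Path 2 has C9 with a charge of -0.13 e at the transition state of path 2 beside C3 with a charge of 0.04 e. Path 1 has C3 with a charge of -0.05 e at the transition state of path 1 beside C9 with a charge of -0.03 e.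

Do the products differ as well? The reaction energy in electronic energy between the separate, relaxed molecules of the two sides at ωB97M-V/def2-TZVP//B3LYP-D3(BJ)/def2-SVP in the gas phase on path 2, -53.3 kcal/mol, is lower than that on path 1, -49.7 kcal/mol.

How does the pair of barriers look at the level of the geometries? The barrier in electronic energy above the separated molecules at B3LYP-D3(BJ)/def2-SVP in the gas phase on path 1, 8.8 kcal/mol, is higher than that on path 2, 7.3 kcal/mol.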